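Notes to self on `C[C:8](=[CH2:6])[O:4][CH2:7]/[CH:3]=[CH:2]/F`, starting from what the drawing shows. O4 links two pieces. On one side sits C8, which carries a methyl group and a double bond to the methylene end C6. On the other side sits the methylene C7, then C3, then C2, and C2 bears the fluorine. Read round, the reacting atoms are C6, C8, O4, C7, C3 and C2. To reach `C[C:8]([CH2:6][C@@H:2](F)[CH:3]=[CH2:7])=[O:4]`, C6-C2 forms and O4-C7 breaks. C8-O4 rises to a double bond and C7-C3 rises to a double bond. C6-C8 drops to a single bond and C3-C2 drops to a single bond. The product has a methyl ketone at C8, a vinyl group made of C3 and C7, and a stereocentre at the fluorinated C2.

The fork lies in the shape of the ring of six atoms at the transition state, with the bonds unchanged. One path goes by the name boat, the other by the name chair, and both end at the same product.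

What would one guess from the structures alone? The forecaster reasoned that the boat would stack the enol ether part and the allyl part face to face. It thought that this would bring the methyl group on C8 over the hydrogen on C3 and would eclipse the groups along the two changing bonds. The chair was expected to stagger these groups and to let the fluorine point outward, while the boat was expected to place the fluorine awkwardly at a small added price. The forecaster argued that no tether or heavy substitution would push the two shapes toward each other. The forecaster expected that the chair path would have the lower barrier by a clear margin.

Convention for everything below: barriers are counted from the reactant at its lowest located minimum; unless something else is named they are given in electronic energy, in the gas phase, at ωB97M-V/def2-TZVP//B3LYP-D3(BJ)/def2-SVP. On the ordering, the blind forecast that the chair path would have the lower barrier holds: the barrier in electronic energy above the reactant at its lowest located minimum at ωB97M-V/def2-TZVP//B3LYP-D3(BJ)/def2-SVP in the gas phase on the boat path, 35.6 kcal/mol, is higher than that on the chair path, 32.5 kcal/mol. For the size of the margin, the blind forecast of 5.5 kcal/mol for the gap by which the chair path would lie below the other, both barriers taken in electronic energy above the reactant at its lowest located minimum at ωB97M-V/def2-TZVP//B3LYP-D3(BJ)/def2-SVP in the gas phase, came out 2.4 kcal/mol too large.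

Now each path to its saddle point. The boat structure shows lengths of 2.38 Å for C6-C2 and 1.96 Å for O4-C7 at the boat transition state. The chair structure shows lengths of 2.31 Å for C6-C2 and 1.91 Å for O4-C7 at the chair transition state. A word on terms: by bond order is meant the Wiberg bond order in the IAO basis, at B3LYP-D3(BJ)/def2-SVP. In the boat, on average the two forming and breaking bonds stand at 44% of their change in bond order at the boat transition state, and at the boat transition state, C6-C2 is less advanced than O4-C7. In the chair, on average the two forming and breaking bonds stand at 43% of their change in bond order at the chair transition state, and at the chair transition state, O4-C7 is further along than C6-C2. As to position along the path, the transition state is central in both paths.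

The verdict from the common zero: the chair path is favoured over the boat path, of the paths computed, and the barrier in electronic energy above the reactant at its lowest located minimum at ωB97M-V/def2-TZVP//B3LYP-D3(BJ)/def2-SVP in the gas phase of the boat path lies 3.1 kcal/mol above that of the chair path. The product side is shared, and the calculation finds that the reaction energy in electronic energy between the separate, relaxed molecules of the two sides at ωB97M-V/def2-TZVP//B3LYP-D3(BJ)/def2-SVP in the gas phase on the chair path, -21.3 kcal/mol, and that on the boat path, -21.3 kcal/mol, are about the same.

What sets the two saddle points apart? For the breaking bond, O4-C7 at the boat transition state, 1.96 Å, is longer than that bond at the chair transition state, 1.91 Å. For how evenly the six bonds change, the synchronicity at the boat transition state, 0.68, is smaller than that at the chair transition state, 0.75. At the geometry's own level, the barrier in electronic energy above the reactant at its lowest located minimum at B3LYP-D3(BJ)/def2-SVP in the gas phase on the chair path, 27.5 kcal/mol, is lower than that on the boat path, 30.0 kcal/mol.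

And the forming bond's distance at the transition state?

In this pair the lower barrier in electronic energy above the reactant at its lowest located minimum at ωB97M-V/def2-TZVP//B3LYP-D3(BJ)/def2-SVP in the gas phase goes with the shorter C6-C2 distance at the transition state.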